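I start with the drawing. `C[C:6]#[N+:7][N-:5]/[C:9](C)=[N:3]/c1cccc([N+](=O)[O-])c1>>C[c:6]1[n:7][n:5][c:9](C)[n:3]1-c1cccc([N+](=O)[O-])c1` C6 carries a methyl group and is triple-bonded to N7, which has a formal positive charge. N7 is bonded to N5, which has a formal negative charge. N5 is bonded to C9, and C9 carries the second methyl group. C9 is double-bonded to N3. N3 carries an aryl ring, and that ring has a nitro group in the meta position. So C6 and N3 are the two ends of one open chain. C6-N3 forms, and the chain closes on itself. The product is a five-membered ring. Nothing leaves: every atom on the left appears again on the right.

As drawn, from left to right, this step is a ring closure of an N-imidoyl nitrile imine to a 4H-1,2,4-triazole.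

Now I set out what is open. How high is the saddle point on the way to C6-N3? How far does that figure move when I change the kind of energy? Does the standard state move it at all? And where does the path end? I take these in turn.

I fix the convention now. The level is ωB97M-V/def2-TZVP//B3LYP-D3(BJ)/def2-SVP in the gas phase and the energies are given in electronic energy, unless something else is named; a barrier is counted from the minimum at the reactant end of the path.

I begin at the plain end. The climb to the saddle point is a barrier in electronic energy above the minimum at the reactant end of the path at ωB97M-V/def2-TZVP//B3LYP-D3(BJ)/def2-SVP in the gas phase that comes to 4.5 kcal/mol.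

I go one kind along. Zero-point energy enters, and the calculation has a barrier in electronic energy with zero-point energy above the minimum at the reactant end of the path at ωB97M-V/def2-TZVP//B3LYP-D3(BJ)/def2-SVP in the gas phase that comes to 4.0 kcal/mol.

One stop on, I note a barrier in enthalpy above the minimum at the reactant end of the path at ωB97M-V/def2-TZVP//B3LYP-D3(BJ)/def2-SVP in the gas phase that comes to 3.5 kcal/mol.

At the stop after that, I write down a barrier in free energy (harmonic, 1 atm) above the minimum at the reactant end of the path at ωB97M-V/def2-TZVP//B3LYP-D3(BJ)/def2-SVP in the gas phase that comes to 5.0 kcal/mol.

I also want the shift for that same move. Going from electronic energy to free energy (harmonic, 1 atm) at B3LYP-D3(BJ)/def2-SVP in the gas phase moves the barrier, counted from the minimum at the reactant end of the path, by 0.5 kcal/mol, which counts as about the same.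

Now the low modes. The treatment after Grimme places the entropy of each vibration between that of a harmonic oscillator and that of a free rotor, the softer the vibration the closer to the rotor, while zero-point energy and enthalpy stay harmonic. With that treatment I get a barrier in free energy (low modes after Grimme, 1 atm) above the minimum at the reactant end of the path at ωB97M-V/def2-TZVP//B3LYP-D3(BJ)/def2-SVP in the gas phase that comes to 4.6 kcal/mol.

The standard state is the last thing to change. The harmonic treatment gives a barrier in free energy (harmonic, 1 M) above the minimum at the reactant end of the path at ωB97M-V/def2-TZVP//B3LYP-D3(BJ)/def2-SVP in the gas phase that comes to 5.0 kcal/mol. The treatment after Grimme gives a barrier in free energy (low modes after Grimme, 1 M) above the minimum at the reactant end of the path at ωB97M-V/def2-TZVP//B3LYP-D3(BJ)/def2-SVP in the gas phase that comes to 4.6 kcal/mol.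

That settles the barrier, and I turn to the closed ring at the end of the path.

The step shows a reaction energy in electronic energy between the minima at the two ends of the path at B3LYP-D3(BJ)/def2-SVP in the gas phase that comes to -48.1 kcal/mol.

The step also shows a reaction energy in electronic energy between the minima at the two ends of the path at ωB97M-V/def2-TZVP//B3LYP-D3(BJ)/def2-SVP in the gas phase that comes to -55.3 kcal/mol.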